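In `C[C:5](C(O)O[CH:8]=[O:2])([OH:4])[CH3:1]>>C[C:5](C(O)O[CH:8]([OH:2])[CH3:1])=[O:4]`, you have to make C8-C1 and O2-H4 and break C1-C5 and O4-H4. The steps classed with this one are steps that start from one molecule, taken from two public data sets and computed anew; they share one pattern of bonds with it: a carbon-carbon bond forms, a hydrogen-oxygen bond forms, a carbon-carbon bond breaks, a hydrogen-oxygen bond breaks, a carbon-oxygen single bond becomes a double bond and a carbon-oxygen double bond becomes a single bond. For the class it counts which bonds change and which of them share an atom, nothing else in the molecule; no member has more than 10 non-hydrogen atoms. What is the starting molecule? It is an open chain with a formate ester at one end. The formyl carbon C8 carries a hydrogen, the doubly bonded O2 and a bridging oxygen. That bridging oxygen leads to a carbon bearing a hydroxyl group and a hydrogen, and this carbon is joined to C5. What does C5 carry? It holds the hydroxyl oxygen O4 with its hydrogen H4, the methyl carbon C1 and a second methyl group. Which atoms change partners? H4 is bonded to O4 in the reactant and to O2 in the product, and the methyl carbon C1 is bonded to C5 in the reactant and to C8 in the product. C5-O4 rises to a double bond, and C8-O2 drops to a single bond. At the saddle point C1, C5, O4, H4, O2 and C8 form a ring of six atoms. And what is new in the product? C5 is now a ketone carbon with O4 as its carbonyl oxygen, and C8 now bears a methyl group and a hydroxyl group beside its hydrogen and the bridging oxygen. B3LYP-D3(BJ)/def2-SVP, gas phase, for energies, geometries and harmonic frequencies alike; in this class one molecule passes through the saddle point, and both barriers count from the minimum at the reactant end of the path. Vibrations keep half a quantum each even at absolute zero: the zero-point energy; its change on the way to the saddle point goes into the barrier. With zero-point energy the barrier of this step reads 67.0 kcal/mol, in electronic energy 71.2 kcal/mol: they differ by the correction, -4.2 kcal/mol. The class is counted over 162 steps: their median correction is -3.3 kcal/mol, and four in five of them fall between -4.6 kcal/mol and -2.2 kcal/mol; the step told here lies inside that range. With only the electronic barrier of a further step in hand: take off 3.3 kcal/mol, keep 1.3 kcal/mol as margin; at least four of five counted steps lay inside. On this step the rule predicts 67.9 kcal/mol, the calculation finds 67.0 kcal/mol, 0.9 kcal/mol away, inside the margin.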